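Look at the two ends of this chain, and at what sits on them: `O=[C:8]=[CH:2]/[CH:3]=[C:7](/c1ccco1)[CH:5]=[CH2:1]>>O=[C:8]1[CH2:1][CH:5]=[C:7](c2ccco2)[CH:3]=[CH:2]1`. The step drawn here, read from left to right, is a six-electron ring closure of a dienylketene to a cyclohexa-2,4-dienone. What does each end carry? C8 is the ketene carbon: it bears the oxygen through a double bond and has no hydrogen. C1 is a terminal methylene end with two hydrogens, double-bonded to C5. Between the two ends run C2, C3, C7 and C5. Each of these carries one hydrogen, apart from C7, which carries a furyl group, joined through the furan carbon next to the furan oxygen. What do you find on the other side? The product is a six-membered carbon ring with a carbonyl group at C8, a methylene group at C1 and the furyl group on C7. Which bond is new? C8-C1 forms, and it closes the ring. Which bonds are gone? None of the connections breaks; what changes elsewhere, as drawn, is the bond order. C8-C2 drops to a single bond, C3-C7 drops to a single bond, and C5-C1 drops to a single bond. C2-C3 rises to a double bond, and C7-C5 rises to a double bond. All energies are electronic energies in the gas phase; both levels are run on one set of geometries, from B3LYP-D3(BJ)/def2-SVP; a reaction energy is the difference between the minima at the two ends of the path. The reaction energy of this step is -27.4 kcal/mol at B3LYP-D3(BJ)/def2-SVP, -24.8 kcal/mol at B3LYP-D3(BJ)/def2-TZVP: a shift of +2.6 kcal/mol. For this class (67 counted steps), the shift has a median of +2.7 kcal/mol, eight of ten from +2.2 kcal/mol to +3.1 kcal/mol; this step is among those counted and lies inside that span. For a further step of this class, the reaction energy at B3LYP-D3(BJ)/def2-TZVP is estimated as the one at B3LYP-D3(BJ)/def2-SVP plus 2.7 kcal/mol, allowing 0.5 kcal/mol, as far as that span reaches from the median; it is the shift's spread that the margin measures: how near either level comes to the true value is another matter. For this step the rule yields -27.4 kcal/mol plus 2.7 kcal/mol, that is -24.7 kcal/mol, where B3LYP-D3(BJ)/def2-TZVP gives -24.8 kcal/mol, 0.1 kcal/mol away, inside the margin.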